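Student: What sits at the reacting atoms of this step, which bonds change, and what margin goes with its barrier?

Tutor: Start from the drawing, `O=C1CC[N+:8](=[CH2:7])[N-:5]1.COC[CH:2]=[CH2:6]>>COC[C@@H:2]1[N:5]2C(=O)CC[N:8]2[CH2:7][CH2:6]1`, where a carbonyl group stands next to N5 and a methoxymethyl group stands on C2. The step drawn here, read from left to right, is a 1,3-dipolar cycloaddition of an azomethine imine to an alkene. The azomethine imine is a five-membered ring of two adjacent nitrogens, two methylene carbons and a carbonyl carbon. N5 carries the formal negative charge and is bonded to N8. N8 carries the formal positive charge, is bonded to a ring methylene carbon, and holds a double bond to C7, a methylene carbon outside the ring. The alkene is allyl methyl ether: C2 is its carbon with one hydrogen, and C6 is its terminal methylene carbon. C7-C6 forms, and N5-C2 forms. C7-N8 drops to a single bond, and C6-C2 drops to a single bond. Neither nitrogen has a formal charge in the product. C2, N5, N8, C7 and C6 make up a new five-membered ring, which shares both nitrogens with the original ring.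

Nothing was optimised in a solvent model: the gas-phase geometries are kept, and the energy in such a model is computed on them as they are; the level is B3LYP-D3(BJ)/def2-SVP throughout, and the kind of energy is electronic; every barrier is taken from the separated molecules. The path computed for this step runs through the exo saddle point. The barrier of this step is 3.4 kcal/mol in the gas phase, 5.5 kcal/mol in a conductor-like polarizable continuum model of toluene; that makes a shift of +2.1 kcal/mol. In the class as counted, 222 steps, eight of ten shifts lie from +0.8 kcal/mol to +2.6 kcal/mol, around a median of +1.6 kcal/mol; this step belongs to those counted and lies within that span. With a further step of the class in view, the estimate of the barrier in the conductor-like model of toluene is the value in the gas phase plus 1.6 kcal/mol; the margin that goes with the estimate is 1.0 kcal/mol, the farthest that the span runs from its median; the margin speaks of the shift alone and leaves open whether the continuum model is right; the margin of this class is larger than half of its median shift (1.0 kcal/mol against 1.6 kcal/mol): in eight of ten counted steps the barrier shifts the same way, by +0.8 kcal/mol at one end and +2.6 kcal/mol at the other. Carried out on this step, the rule gives 3.4 kcal/mol plus 1.6 kcal/mol, that is 5.0 kcal/mol; the barrier computed in the conductor-like model of toluene is 5.5 kcal/mol, a distance of 0.5 kcal/mol, inside the margin; had nothing been added, 2.1 kcal/mol would lie between the two.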